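At the reactant end of the path lies a single open chain, `CN(C)C(=O)C[CH2:7][C:3](=O)[N:2]=[N+:1]=[N-:5]`. At one end of it sits the dimethylamide group. Next to that group stand two methylene carbons, and the second of these, C7, is bonded to the carbonyl carbon C3. C3 also carries N2, the nitrogen that starts a row of three: N2, N1 and N5, with a formal positive charge on N1 and a formal negative charge on N5.

What has to change to reach the other side? The step as drawn is `CN(C)C(=O)C[CH2:7][C:3](=O)[N:2]=[N+:1]=[N-:5]>>CN(C)C(=O)C[CH2:7][N:2]=[C:3]=O.[N:1]#[N:5]`. The step drawn here, read from left to right, is a Curtius rearrangement.

Reading the two sides against each other settles which bonds are involved. C7-C3 breaks and C7-N2 forms, which puts C7 on the nitrogen N2 in place of the carbon C3. N2-N1 breaks as well, and N1 and N5 leave as a molecule of nitrogen, joined by a triple bond where the left side has a double bond. C3-N2 rises to a double bond, and C3 keeps its oxygen. One bond forms and two break, while the dimethylamide group stands the same on both sides.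

Several things remain open. How high is the climb, and where on the path does the transition state lie? Do the bonds change together or one after the other? And how does the product end stand in energy against the reactant end? Barriers are counted from the minimum at the reactant end of the path; unless something else is named they are given in electronic energy, in the gas phase, at B3LYP-D3(BJ)/def2-SVP. By bond order is meant the Wiberg bond order in the IAO basis, by charge the IAO charge.

What is there to look at on the way up? The three bonds to watch are C7-N2, C7-C3 and N2-N1. 1% into the stretch of the path in which the bonds change, the electronic energy at B3LYP-D3(BJ)/def2-SVP in the gas phase stands at 12.7 kcal/mol above the minimum at the reactant end of the path; C7-N2 is 2.40 Å long (bond order 0.02), C7-C3 is 1.53 Å long (0.96), N2-N1 is 1.40 Å long (1.25).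

How high is the top of the climb? The calculation finds a 34.7 kcal/mol barrier in electronic energy above the minimum at the reactant end of the path at B3LYP-D3(BJ)/def2-SVP in the gas phase. Beside that barrier stands a 26.6 kcal/mol barrier in electronic energy above the minimum at the reactant end of the path at ωB97M-V/def2-TZVP//B3LYP-D3(BJ)/def2-SVP in the gas phase.

Where on the path does this top lie? The transition state lies at 24% of the stretch of the path in which the bonds change. Judged by how far the bond changes have come, the transition state is early.

Do the bonds change together or one after the other? The path runs in one stage. Within it, the bond to N1 is the one to look at. N2-N1 is half changed at 16% of the stretch of the path in which the bonds change. Along the path N2-N1 changes before C7-C3, and along the path C7-N2 lags behind N2-N1.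

And how do these bonds stand to one another at the top itself? N2-N1 is further along than C7-N2 at the transition state, and at the transition state, N2-N1 is further along than C7-C3.

Beyond the top, the same three distances are the thing to watch: C7-N2 as the new bond, C7-C3 and N2-N1 as the bonds being lost. 98% into the stretch of the path in which the bonds change, the electronic energy at B3LYP-D3(BJ)/def2-SVP in the gas phase stands at 26.5 kcal/mol below the minimum at the reactant end of the path; C7-N2 is 1.51 Å long (bond order 0.89), C7-C3 is 2.13 Å long (0.06), N2-N1 is 2.77 Å long (0.01). At 98% of that stretch the path is not yet at its end: the energy there lies 18.8 kcal/mol above the minimum at the product end of the path. The step carries a reaction energy of -45.3 kcal/mol in electronic energy between the minima at the two ends of the path at B3LYP-D3(BJ)/def2-SVP in the gas phase. B3LYP-D3(BJ)/def2-SVP puts this step's reaction energy too high: on the same geometries ωB97M-V/def2-TZVP gives -53.1 kcal/mol.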